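A: Let us read the reactant `C=C=N/C=C/N` as drawn, with labels `C=[C:9]=[N:6]/[CH:2]=[CH:3]/N`. C9 is the middle carbon of a cumulated unit. It carries a terminal methylene group on one side and a double bond to N6 on the other. N6 is joined by a single bond to C2, C2 is doubly bonded to C3, and C3 bears an amino group.

B: And the product?

A: It is `C=[C:9]1[N:6]=[CH:2][CH:3]1N`, a ring of four atoms as drawn. C3-C9 forms. C2-C3 drops to a single bond, C2-N6 rises to a double bond, and N6-C9 drops to a single bond. The methylene group stays outside the ring on C9, and the amino group stays on C3. No bond is broken outright.

B: What would somebody say who had only these drawings?

A: The forecaster reasoned that the amino group should make C3 nucleophilic (a mistake, since that group makes the far carbon, C2, nucleophilic) and that C9 should be the electrophilic end. It thought that this supposed pairing should ease the closure. It argued that the cost of a small ring with an exocyclic double bond would remain, and it expected a barrier that balances the two.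

B: And the position of the saddle point?

A: The forecaster judged that the loss of the cumulated double bond should be roughly paid back by the new bonds, so it expected a step near thermoneutral with a transition state in the middle of the path. The forecaster assumed that bond formation and the twist of the two ends would go on jointly. It expected a smooth run in one stage, with no charged intermediate to build.

B: Then walk the path. Conventions, please.

A: For the energies, energies are given in electronic energy at B3LYP-D3(BJ)/def2-SVP in the gas phase, unless something else is named, and a barrier is counted from the minimum at the reactant end of the path. For the bonds, the bond orders are of Wiberg's kind, in the IAO basis.

B: Where do the two ends stand at the start of the stretch?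

A: Look at the gap between the amino-bearing carbon and the cumulene carbon: 3% into the stretch of the path in which the bonds change, the electronic energy at B3LYP-D3(BJ)/def2-SVP in the gas phase stands at 23.8 kcal/mol above the minimum at the reactant end of the path; C3-C9 is 2.37 Å long (bond order 0.13).

B: How high is the top?

A: The calculation finds a barrier of 34.9 kcal/mol in electronic energy above the minimum at the reactant end of the path at B3LYP-D3(BJ)/def2-SVP in the gas phase. On the same geometries, the second method yields a barrier of 32.0 kcal/mol in electronic energy above the minimum at the reactant end of the path at ωB97M-V/def2-TZVP//B3LYP-D3(BJ)/def2-SVP in the gas phase.

B: So what of the height that was foretold?

A: The blind forecast of 27.0 kcal/mol for the barrier in electronic energy above the minimum at the reactant end of the path at B3LYP-D3(BJ)/def2-SVP in the gas phase lies 7.9 kcal/mol under the calculated value.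

B: Where on the stretch does the top sit?

A: In the computed path, the transition state comes at 41% of the stretch of the path in which the bonds change. The new bond has its own marker: C3-C9 reaches half of its change at 45% of that stretch.

B: And the verdict on position?

A: On that question, the blind forecast that the transition state would be central holds: judged by how far the bond changes have come, the transition state is central.

B: Now the far side. What does the ring bond look like on the way to the product?

A: Past the top, 73% into the stretch of the path in which the bonds change, the electronic energy at B3LYP-D3(BJ)/def2-SVP in the gas phase stands at 25.3 kcal/mol above the minimum at the reactant end of the path; C3-C9 is 1.82 Å long (bond order 0.78).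

B: Is there any second event along the way?

A: As to the shape of the path: the blind forecast that the path would run in one stage holds: the path has a single stage.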